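`CC(=O)c1ccc([C@H:2]2[CH:9]=[CH:8][CH2:1][O:5][S@@:6]2=O)cc1>>CC(=O)c1ccc(/[CH:2]=[CH:9]/[CH:8]=[CH2:1])cc1.O=[S:6]=[O:5]`

`O=[S@@:6]1[O:5][CH2:1][CH:8]=[CH:9][C@H:2]1C1CC1>>O=[S:6]=[O:5].C1CC1/[CH:2]=[CH:9]/[CH:8]=[CH2:1]`

As drawn, from left to right, either reaction is a retro-hetero-Diels-Alder loss of sulfur dioxide from a sultine to a diene.

The same ring stands in the 4-acetylphenyl member and the cyclopropyl member: six atoms, running C2, C9, C8, C1, O5, S6 and back to C2. Going round it: C2 is a ring carbon with one hydrogen, bonded to S6; C9 and C8 are the two alkene carbons; C1 is a methylene bonded to O5; O5 is the ring oxygen, bonded to S6. S6 also carries a second oxygen, doubly bonded and outside the ring.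

The bond changes are the same in both. C2-S6 breaks. C1-O5 breaks. C9-C8, the double bond of the ring, drops to a single bond. C2-C9 rises to a double bond, C8-C1 rises to a double bond, and O5-S6 rises to a double bond.

The one change is the group on C2, and C2 is itself a reacting atom: it loses its bond to S6. In the 4-acetylphenyl member that group is a benzene ring joined to C2 through one ring carbon, with an acetyl group para to that carbon. In the cyclopropyl member it is a three-membered carbon ring, joined to C2 through one of its carbons.

Products in each case: sulfur dioxide, made of S6, O5 and the second oxygen, and an open-chain diene running C2, C9, C8, C1, with the varied group on C2 and a terminal methylene at C1.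

Both media are asked on one set of geometries, optimised in the gas phase; a gap is called only where it is larger than 1.0 kcal/mol; the kind of energy and the level stay the same throughout: electronic energy, at B3LYP-D3(BJ)/def2-SVP; a barrier means, for both members, the height above the reactant at its lowest located minimum.

In the gas phase, the 4-acetylphenyl member has a barrier of 17.3 kcal/mol and the cyclopropyl member one of 18.6 kcal/mol; between the two lies a gap of 1.3 kcal/mol, the 4-acetylphenyl member being the lower.

For the 4-acetylphenyl member the barrier in a conductor-like polarizable continuum model of acetonitrile is 17.8 kcal/mol, for the cyclopropyl member it is 19.2 kcal/mol; the gap is 1.4 kcal/mol, and the lower barrier is the 4-acetylphenyl member's.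

From the gas phase to the conductor-like model of acetonitrile the 4-acetylphenyl member's barrier moves by +0.5 kcal/mol and the cyclopropyl member's by +0.6 kcal/mol; with its sign, as the cyclopropyl member's barrier less the 4-acetylphenyl member's, the gap reads +1.3 kcal/mol and then +1.4 kcal/mol: a move of 0.1 kcal/mol.

Over 240 counted pairs, made of 221 reactions of this class, 0.5 kcal/mol is the median size of a barrier's move and 0.3 kcal/mol that of a gap's; eight of ten gaps move by 0.7 kcal/mol or less; where the gap is called in the gas phase, in 117 pairs, the order holds in the conductor-like model of acetonitrile in 109, turns in none and is too close to call in 8; the count holds this pair too.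

Should a further pair of this class come up, the gap in the gas phase carries over to the conductor-like model of acetonitrile as it is, within 0.7 kcal/mol in eight cases of ten; a barrier by itself moves by 0.5 kcal/mol in the median, more than a gap (0.3 kcal/mol) but less than twice as far; the 0.7 kcal/mol comes from the spread of the gaps' moves and holds nothing of the error of the continuum model.

This pair's gap moves by 0.1 kcal/mol, within the 0.7 kcal/mol that eight of ten keep; the order of the two holds, with the 4-acetylphenyl member the lower in the gas phase as in the conductor-like model of acetonitrile.

How often such an estimate holds was counted on some computed cases of the class; for further cases it may hold less often.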